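Look at this step with me, class: `COC(=O)[CH:7]=[N+:3]=[N-:9].Fc1ccc(C[C:6]#[CH:2])cc1>>COC(=O)[C@H:7]1[N:3]=[N:9][C:6](Cc2ccc(F)cc2)=[CH:2]1`.

The forecaster thought of the ester group on C7 as a group that would draw electron density out of the dipole and lower its frontier orbitals. It reasoned that the alkyne would be an ordinary, unactivated partner because a methylene should insulate its fluorinated ring from the triple bond.

The step drawn here, read from left to right, is a 1,3-dipolar cycloaddition of a diazo compound to an alkyne.

Who is who? Partner A is `COC(=O)[CH:7]=[N+:3]=[N-:9]`, which bears N3, C7 and N9, and partner B is `[CH:2]#[C:6]Cc1ccc(F)cc1`, which bears C2 and C6.

What can you read straight off the drawing? C7 carries the ester group and one hydrogen, N3 stands in the middle of the chain, and N9 is its terminal nitrogen. C2 is the alkyne end with a hydrogen, and C6 carries the benzyl group. C7 joins C2 and N9 joins C6, so a five-membered ring closes. In that ring C7-N3 drops to a single bond and C2-C6 drops to a double bond.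

What should you look for from the structures alone? The forecaster reasoned that this pairing of dipole and alkyne would decide the barrier above the pre-reaction complex. The forecaster expected C7-C2 to be the more advanced new bond because C7 should be the more nucleophilic terminus and C2 the more exposed alkyne carbon. It reasoned that N9-C6 would trail, with the benzyl group at C6 and nitrogen the weaker partner. The forecaster judged both distances to be still remote from their final lengths. It pictured a triple bond that had begun to bend, and it concluded that the transition state would be central.

Now to the calculation. The setting, unless another is named: electronic energy with zero-point energy, ωB97M-V/def2-TZVP//B3LYP-D3(BJ)/def2-SVP, the gas phase, with a barrier measured from the complex of the two partners.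

What does it cost to distort the two partners? The electronic distortion energy of partner A at B3LYP-D3(BJ)/def2-SVP in the gas phase, 22.6 kcal/mol, is larger than that of partner B, 10.5 kcal/mol.

How high is the climb from the complex? Level after level on the same structures (the saddle point and the minima on both sides, from B3LYP-D3(BJ)/def2-SVP), the barrier in electronic energy with zero-point energy above the complex of the two partners in the gas phase reads 24.1 kcal/mol at B3LYP-D3(BJ)/def2-SVP, 23.9 kcal/mol at B3LYP/6-31G(d), 28.6 kcal/mol at M06-2X/def2-TZVP, 28.7 kcal/mol at ωB97X-D/def2-TZVP and 26.2 kcal/mol at ωB97M-V/def2-TZVP. The blind forecast of 20.5 kcal/mol for the barrier in electronic energy with zero-point energy above the complex of the two partners at ωB97M-V/def2-TZVP//B3LYP-D3(BJ)/def2-SVP in the gas phase came out 5.7 kcal/mol too low.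

What lies at the far end? Across the whole step you get a reaction energy of -38.7 kcal/mol in electronic energy with zero-point energy between the minima at the two ends of the path at ωB97M-V/def2-TZVP//B3LYP-D3(BJ)/def2-SVP in the gas phase.

Which pair of frontier orbitals lies closer? The gap from the HOMO of partner B to the LUMO of partner A at B3LYP-D3(BJ)/def2-SVP, 4.7 eV, is smaller than the gap from the HOMO of partner A to the LUMO of partner B at B3LYP-D3(BJ)/def2-SVP, 6.2 eV.

Now the geometry. The saddle point comes with a single imaginary frequency of 504i cm-1. Where do the new bonds stand there? The optimised structure has C7-C2 at 2.20 Å at the transition state. The forecast of 2.25 Å for C7-C2 came out 0.05 Å too long, which counts as a hit.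

On the nitrogen side you find N9-C6 at 2.25 Å. The forecast of 2.48 Å for N9-C6 came out 0.23 Å too long.

In the finished ring you meet C7-C2 at 1.49 Å at the product end of the path and N9-C6 at 1.44 Å.

What moves in the imaginary mode? Of the stretching of the two forming bonds in the imaginary mode, C7-C2 makes up 59%, and of the stretching of the two forming bonds in the imaginary mode, N9-C6 makes up 41%.

Next, the electrons shared in each bond. By bond order is meant the Wiberg bond order in the IAO basis, by charge the IAO charge, at B3LYP-D3(BJ)/def2-SVP. The bond order of C7-C2 at the transition state, 0.32, and that of N9-C6, 0.29, are about the same. The multiple bonds of the two partners carry a bond order of 1.25 for C7-N3 at the transition state, a bond order of 2.51 for C2-C6 and a bond order of 2.28 for N3-N9.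

How far along the way to the product are the new bonds? C7-C2 has covered 32% of the way to its product bond order, and N9-C6 has covered 27% of the way to its product bond order. On average the two forming bonds stand at 29% of their change in bond order. The pair of them shows a synchronicity of 0.91 at the transition state. Along the path the bonds change in one stage. The blind forecast that the transition state would be central does not hold: the saddle point is early.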